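We have the reaction on the board as drawn: `CC[c:3]1cc[c:9]([O:5][CH2:8][CH:4]=[CH2:10])[cH:1][cH:2]1>>CC[C:3]1=[CH:2][C@@H:1]([CH2:10][CH:4]=[CH2:8])[C:9](=[O:5])C=C1`. Of the atoms in the allyl ether group and the ring beside it, whose charge turns more negative by the largest amount on the way to the transition state?

The reactant is an aryl allyl ether with an ethyl group across the ring from the oxygen; the product is a cyclohexadienone with the allyl group on the ring carbon next to the carbonyl group. One bond forms, C1-C10, and one bond breaks, O5-C8.

The IAO charges on the labelled atoms, at B3LYP-D3(BJ)/def2-SVP, in e, each at the reactant end of the path, at the transition state and at the product end: C1 -0.20, -0.16, -0.15; C9 0.20, 0.28, 0.35; O5 -0.33, -0.46, -0.43; C8 -0.04, -0.16, -0.30; C4 -0.13, -0.16, -0.12; C10 -0.29, -0.20, -0.22; C2 -0.14, -0.15, -0.12; C3 -0.01, 0.00, -0.01.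

O5 is the ether oxygen, bonded to the ring on one side and to the allyl methylene carbon C8 on the other, and for this pair the calculation finds that on the way to the transition state C8 and O5 have become more negative by 0.12 e and 0.13 e: the two largest such shifts among the labelled atoms. By the transition state the larger part of the shift in charge on the labelled atoms has taken place.

Again reactant end, transition state, product end of the path: the Wiberg orders (IAO basis, at B3LYP-D3(BJ)/def2-SVP) of the bonds that change: C1-C10 0.00, 0.34, 0.94; O5-C8 0.95, 0.25, 0.00; C9-O5 1.05, 1.47, 1.78; C8-C4 1.02, 1.54, 1.97; C1-C9 1.38, 1.17, 0.96; C4-C10 1.97, 1.43, 1.03; C1-C2 1.42, 1.28, 1.03; C2-C3 1.42, 1.54, 1.77.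

C10 is the terminal alkene carbon of the allyl group and C1 is the ring carbon next to the one that bears the oxygen, and we see that of the bonds that form or break, O5-C8, which breaks, has come furthest at the transition state, 74% of its change in bond order, and C1-C10, which forms, least, 36%. The transition state has a single imaginary frequency of 343i cm-1; of the stretching of the two forming and breaking bonds in that mode C1-C10 makes up the largest share, 56%. Reactant end of the path, transition state, product end: in that order, the sum of the Wiberg orders of the changing bonds that end at one atom: C8 (O5-C8 and C8-C4): 1.97, 1.79, 1.97, the transition state's the lowest of the three; O5 (O5-C8 and C9-O5): 2.00, 1.72, 1.78, the transition state's neither the lowest nor the highest of the three by as much as 0.10.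

For this boat-shaped passage of the allyl group from O5 to C1 we get a 45.0 kcal/mol barrier in electronic energy above the reactant at its lowest located minimum at ωB97M-V/def2-TZVP//B3LYP-D3(BJ)/def2-SVP in the gas phase.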